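The bonds change in a ring of five atoms at the saddle point of `COC(=O)[N-:5]/[N+:4](C)=[N:6]/C.C1C[CH:3]=[CH:9]O1>>COC(=O)[N:5]1[N:4](C)[N:6](C)[C@@H:9]2OCC[C@H:3]12`: N5, N4 and N6 of the one partner, C9 and C3 of the other. The step drawn here, read from left to right, is a 1,3-dipolar cycloaddition of an azimine to an alkene. In `C/[N:6]=[N+:4](\C)[N-:5]C(=O)OC` a chain of three nitrogens runs from N5, which carries the ester group and the negative formal charge, through N4, which carries a methyl group and the positive formal charge, to N6, which carries the other methyl group and is doubly bonded to N4. In `[CH:3]1=[CH:9]OCC1` the double bond joins C3 and C9; C9 is bonded to the ring oxygen, and C3 to a ring methylene group. Two bonds form, N6-C9 and N5-C3, and `COC(=O)[N:5]1[C@H:3]2CCO[C@H:9]2[N:6](C)[N:4]1C` contains the new ring of five atoms. C9-C3 drops to a single bond. N6-N4 drops to a single bond. The transition state is exo. This saddle point and the minima on both sides were optimised at B3LYP-D3(BJ)/def2-SVP in the gas phase, and each further level named here is a single point on those geometries. How high is the barrier at the geometry's own level, what reaction energy belongs to the step, and how far do these numbers differ from level to level?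

Barriers are counted from the separated molecules; unless something else is named they are given in electronic energy, in the gas phase, at B3LYP-D3(BJ)/def2-SVP. The calculation gives the step a barrier in electronic energy above the separated molecules at B3LYP-D3(BJ)/def2-SVP in the gas phase that comes to 2.5 kcal/mol. Across the whole step it finds a -49.0 kcal/mol reaction energy in electronic energy between the separate, relaxed molecules of the two sides at B3LYP-D3(BJ)/def2-SVP in the gas phase.

The basis set is the first thing to vary. This single point yields a barrier in electronic energy above the separated molecules at B3LYP-D3(BJ)/6-31G(d)//B3LYP-D3(BJ)/def2-SVP in the gas phase that comes to 3.4 kcal/mol. For the whole step it yields a -47.1 kcal/mol reaction energy in electronic energy between the separate, relaxed molecules of the two sides at B3LYP-D3(BJ)/6-31G(d)//B3LYP-D3(BJ)/def2-SVP in the gas phase. Put as a shift, in electronic energy in the gas phase, the change from B3LYP-D3(BJ)/def2-SVP to B3LYP-D3(BJ)/6-31G(d)//B3LYP-D3(BJ)/def2-SVP moves the barrier, counted from the separated molecules, by 0.9 kcal/mol, which counts as about the same.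

The next single point in the series is B3LYP/6-31G(d). The step now has a barrier in electronic energy above the separated molecules at B3LYP/6-31G(d)//B3LYP-D3(BJ)/def2-SVP in the gas phase that comes to 12.5 kcal/mol. Its two sides are linked by a -37.7 kcal/mol reaction energy in electronic energy between the separate, relaxed molecules of the two sides at B3LYP/6-31G(d)//B3LYP-D3(BJ)/def2-SVP in the gas phase. As a shift, in electronic energy in the gas phase, the change from B3LYP-D3(BJ)/def2-SVP to B3LYP/6-31G(d)//B3LYP-D3(BJ)/def2-SVP raises the barrier, counted from the separated molecules, by 10.0 kcal/mol.

A change of functional on the original basis set comes next. Here the step has a barrier in electronic energy above the separated molecules at PBE0-D3(BJ)/def2-SVP//B3LYP-D3(BJ)/def2-SVP in the gas phase that comes to 1.9 kcal/mol and a barrier in electronic energy above the complex of the two partners at PBE0-D3(BJ)/def2-SVP//B3LYP-D3(BJ)/def2-SVP in the gas phase that comes to 13.8 kcal/mol. One caution: in a basis of this size each partner borrows the other's basis functions once the two are close, which lowers the complex and the transition state by a few kcal/mol against the separated molecules (basis-set superposition). The same single points give a -57.0 kcal/mol reaction energy in electronic energy between the separate, relaxed molecules of the two sides at PBE0-D3(BJ)/def2-SVP//B3LYP-D3(BJ)/def2-SVP in the gas phase. As a shift, in electronic energy in the gas phase, the change from B3LYP-D3(BJ)/def2-SVP to PBE0-D3(BJ)/def2-SVP//B3LYP-D3(BJ)/def2-SVP moves the barrier, counted from the separated molecules, by 0.7 kcal/mol, which counts as about the same.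

The final single point changes functional and basis set at once. It assigns the step a barrier in electronic energy above the separated molecules at ωB97M-V/def2-TZVP//B3LYP-D3(BJ)/def2-SVP in the gas phase that comes to 10.6 kcal/mol. Across the step stands a -50.0 kcal/mol reaction energy in electronic energy between the separate, relaxed molecules of the two sides at ωB97M-V/def2-TZVP//B3LYP-D3(BJ)/def2-SVP in the gas phase. As a shift, in electronic energy in the gas phase, the change from B3LYP-D3(BJ)/def2-SVP to ωB97M-V/def2-TZVP//B3LYP-D3(BJ)/def2-SVP raises the barrier, counted from the separated molecules, by 8.1 kcal/mol.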